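The forecaster had the two drawn structures, the list of bonds that change, and the shape of the reacting ring. It had no energy, no length and no bond order. What it saw was the reactant `CCC(=O)/[CH:6]=[CH:1]\[O:2][CH2:5][CH:7]=[CH2:9]`, an allyl vinyl ether that carries a propanoyl group on C6, and the product `CCC(=O)[C@@H:6]([CH2:9][CH:7]=[CH2:5])[CH:1]=[O:2]`, in which an aldehyde and a ketone hang on the same carbon.

What must happen can be read off these drawings. C6-C9 forms and O2-C5 breaks. C1-O2 rises to a double bond, and C5-C7 rises to a double bond as well. C6-C1 drops to a single bond, and C7-C9 drops to a single bond. The six reacting atoms make up a ring of six at the transition state, in a chair, with the propanoyl carbonyl group s-trans to the reacting C6-C1 double bond.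

How high would the climb be? The forecaster reasoned from the unsubstituted parent ether and asked what the propanoyl group on C6 would add. It thought that conjugation with the enol ether double bond would steady the reactant slightly. It also expected the acyl group to spread out the partial charge building at C6 as the ether bond loosens. On balance the forecaster concluded that the group should bring the barrier somewhat under that of the parent. The s-trans arrangement and the remaining substituents were expected to cost nothing extra.

What would the saddle point look like? The forecaster expected the carbon-oxygen bond to be stretched further along its own coordinate than the new carbon-carbon bond would be made. It guessed a length for each of the two on that reasoning. Overall, the forecaster pictured a transition state roughly midway between the two ends of the path.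

Now the geometry. In the reactant minimum the ether bond starts as O2-C5 at 1.43 Å at the reactant end of the path. The optimised saddle point has O2-C5 at 1.97 Å at the transition state. On this breaking bond, the forecast of 1.92 Å for O2-C5 is 0.05 Å shorter than the calculated value and counts as a hit.

The other bond of the pair ends in the product as C6-C9 at 1.55 Å at the product end of the path. The saddle point shows C6-C9 at 2.41 Å at the transition state. The forecast of 2.25 Å for C6-C9 is 0.16 Å shorter than the calculated value.

Next comes the energy, and for that a convention is needed: the level is ωB97M-V/def2-TZVP//B3LYP-D3(BJ)/def2-SVP in the gas phase and the energies are given in electronic energy, unless something else is named; a barrier is counted from the minimum at the reactant end of the path. The calculation finds a 31.7 kcal/mol barrier in electronic energy above the minimum at the reactant end of the path at ωB97M-V/def2-TZVP//B3LYP-D3(BJ)/def2-SVP in the gas phase. As to that height, the blind forecast of 24.0 kcal/mol for the barrier in electronic energy above the minimum at the reactant end of the path at ωB97M-V/def2-TZVP//B3LYP-D3(BJ)/def2-SVP in the gas phase lies 7.7 kcal/mol under the calculated value. The step closes with a -12.7 kcal/mol reaction energy in electronic energy between the minima at the two ends of the path at ωB97M-V/def2-TZVP//B3LYP-D3(BJ)/def2-SVP in the gas phase.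

How far have the bonds come at the top? One definition goes in front: bond orders are Wiberg bond orders in the IAO basis and charges are IAO charges, at B3LYP-D3(BJ)/def2-SVP. The two bonds of the drawn change carry an O2-C5 bond order of 0.40 at the transition state and a C6-C9 bond order of 0.26. Counted as progress, O2-C5 has made 57% of its change in bond order, while C6-C9 has made 27% of its change in bond order. The four bonds around the ring that only change their order stand in between their drawn values: the computed structure has a C1-O2 bond order of 1.42 and a C5-C7 bond order of 1.39, and beside them a C6-C1 bond order of 1.46 and a C7-C9 bond order of 1.56.

Where does that place the saddle point on the path? In the calculation, on average the two forming and breaking bonds stand at 42% of their change in bond order. Regarding its position, the blind forecast that the transition state would be central holds: the transition state is central.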